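`C1CC[CH:7]=[N+:2]([O-:4])C1.c1coc(C[C:9]#[CH:1])n1`

Both cases start from the same cyclic nitrone, `[O-:4][N+:2]1=[CH:7]CCCC1`, whose reacting ends are C7 and O4, with N2 between them. Its partner is a terminal alkyne: C1 stands at the end and carries hydrogen, and C9 stands inside and carries a methylene. For the oxazol-2-yl member the reaction as drawn is `C1CC[CH:7]=[N+:2]([O-:4])C1.c1coc(C[C:9]#[CH:1])n1>>c1coc(C[C:9]2=[CH:1][O:4][N:2]3CCCC[C@@H:7]32)n1`. C7-C9 and O4-C1 form, C7-N2 drops to a single bond, C1-C9 drops from a triple to a double bond, and a five-membered ring closes, fused to the six-membered ring of the nitrone. The methoxycarbonyloxy member uses the alkyne `[CH:1]#[C:9]COC(=O)OC`, and the same two bonds form. The one change sits on the methylene. In one member it is joined to the oxazole carbon between ring oxygen and ring nitrogen, and in the other to an oxygen of a carbonate. That methylene stands next to C9, an atom that gains a bond, and the varied group touches no reacting atom itself.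

The forecaster reasoned that neither group was conjugated with the triple bond. It reasoned that each would act on the reacting pi system almost entirely by induction. The forecaster expected mild electron withdrawal at the alkyne to help slightly. It judged that the carbonate oxygen would withdraw cleanly and that the oxazole ring would withdraw to a comparable degree. The forecaster expected two nearly indistinguishable barriers with a marginal gap between them.

Unless the sentence names something else, read every energy as electronic energy at ωB97M-V/def2-TZVP on geometries from B3LYP-D3(BJ)/def2-SVP in the gas phase and every barrier as measured from the separated molecules. On the pair of barriers, the blind forecast that the two barriers would come out about the same does not hold: the barrier in electronic energy above the separated molecules at ωB97M-V/def2-TZVP//B3LYP-D3(BJ)/def2-SVP in the gas phase for the methoxycarbonyloxy member, 8.1 kcal/mol, is lower than that for the oxazol-2-yl member, 9.9 kcal/mol. The blind forecast of 0.5 kcal/mol for the gap between the two barriers in electronic energy above the separated molecules at ωB97M-V/def2-TZVP//B3LYP-D3(BJ)/def2-SVP in the gas phase came out 1.3 kcal/mol too small. Set side by side in the calculation, the barrier in electronic energy above the separated molecules at ωB97M-V/def2-TZVP//B3LYP-D3(BJ)/def2-SVP in the gas phase of the oxazol-2-yl member lies 1.8 kcal/mol above that of the methoxycarbonyloxy member.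

What do the two saddle points look like? Bond orders are Wiberg bond orders in the IAO basis, at B3LYP-D3(BJ)/def2-SVP. The change stands one atom from C9. The bond to ask about next is C7-C9, the new link at that carbon. In the oxazol-2-yl member the optimised structure has a C7-C9 distance of 2.28 Å at the transition state of the oxazol-2-yl member, and the methoxycarbonyloxy member shows a C7-C9 distance of 2.31 Å at the transition state of the methoxycarbonyloxy member. The other new bond, O4-C1, forms at the alkyne carbon that carries hydrogen. Over this bond and the progress of the pair, the two members are about the same in the O4-C1 distance, the mean share of their change in bond order that the two forming bonds have made and the synchronicity, all at the transition state. Within each member, O4-C1 and C7-C9 are about equally far along at the transition state of the oxazol-2-yl member, and at the transition state of the methoxycarbonyloxy member, O4-C1 and C7-C9 are about equally far along. As for the position along the path, the transition state is early in both members.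

The path ends at the fused bicyclic products, and there the reaction energy in electronic energy between the separate, relaxed molecules of the two sides at ωB97M-V/def2-TZVP//B3LYP-D3(BJ)/def2-SVP in the gas phase for the oxazol-2-yl member, -52.3 kcal/mol, is higher than that for the methoxycarbonyloxy member, -53.9 kcal/mol. Both barriers also have a second value: the barrier in electronic energy above the separated molecules at B3LYP-D3(BJ)/def2-SVP in the gas phase for the oxazol-2-yl member, 3.8 kcal/mol, is higher than that for the methoxycarbonyloxy member, 2.0 kcal/mol.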